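`FC(F)(F)c1ccc(S[C:6]([O:3][CH2:2][CH:4]=[CH2:5])=[S:7])cc1`

Start with what hangs on the reacting atoms. C6 carries O3, S7 and a second sulfur, and that second sulfur holds an aryl ring with a trifluoromethyl group on it. O3 holds the allyl chain: C2 is its methylene end, C4 its middle carbon and C5 its terminal alkene carbon. S7 is the thione sulfur, doubly bonded to C6. The step as drawn is `FC(F)(F)c1ccc(S[C:6]([O:3][CH2:2][CH:4]=[CH2:5])=[S:7])cc1>>FC(F)(F)c1ccc(S[C:6](=[O:3])[S:7][CH2:5][CH:4]=[CH2:2])cc1`.

The step drawn here, read from left to right, is a concerted [3,3] rearrangement of an O-allylic thiono compound to the S-allylic thiolo compound.

Reading the two sides, S7-C5 forms and O3-C2 breaks. C6-O3 rises to a double bond and S7-C6 drops to a single bond. C2-C4 rises to a double bond and C4-C5 drops to a single bond. At the transition state the reacting atoms form a ring of six atoms in a boat shape.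

From these structures the forecaster reasoned that the shift would pass through a single cyclic transition state with no intermediate. It reasoned that a carbon-oxygen double bond should be worth far more than a carbon-sulfur double bond. It expected a strong pull toward the product, and it concluded that the transition state should be early. The forecaster argued that the aryl thio group and the developing carbonyl should help carry partial positive character at C6. It expected the allyl fragment to build its bond to sulfur before oxygen lets go, so S7-C5 should change before O3-C2. The forecaster judged that the boat arrangement should cost extra energy through eclipsing along the forming and breaking bonds. It expected the trifluoromethyl aryl thio group to raise the barrier by drawing electron density from sulfur.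

Now to the calculation. For what follows, unless something else is named, an energy here is an electronic energy at B3LYP-D3(BJ)/def2-SVP in the gas phase, and a barrier is counted from the minimum at the reactant end of the path. The charges are IAO charges and the bond orders are of Wiberg's kind, in the IAO basis.

The two bonds to watch are S7-C5 and O3-C2. At 26% of the stretch of the path in which the bonds change the electronic energy at B3LYP-D3(BJ)/def2-SVP in the gas phase is 23.4 kcal/mol above the minimum at the reactant end of the path, with S7-C5 at 2.66 Å (bond order 0.18), O3-C2 at 1.78 Å (0.57).

Where does the transition state lie? The transition state lies at 35% of the stretch of the path in which the bonds change. Concerning its position, the blind forecast that the transition state would be early does not hold: the two forming and breaking bonds have made 41% of their change in bond order at the transition state, on average: by that measure (under 40% early, over 60% late) it is central; where it lies on the way, in per cent of the stretch, is another measure.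

How high does it stand? The calculation gives a 30.0 kcal/mol barrier in electronic energy above the minimum at the reactant end of the path at ωB97M-V/def2-TZVP//B3LYP-D3(BJ)/def2-SVP in the gas phase. Beside it stands a 24.7 kcal/mol barrier in electronic energy above the minimum at the reactant end of the path at B3LYP-D3(BJ)/def2-SVP in the gas phase. The blind forecast of 29.0 kcal/mol for the barrier in electronic energy above the minimum at the reactant end of the path at B3LYP-D3(BJ)/def2-SVP in the gas phase came out 4.3 kcal/mol too high.

How do O3-C2 and S7-C5 move along the path? O3-C2 reaches half of its change at 34% of the stretch of the path in which the bonds change, and S7-C5 reaches half of its change at 50% of that stretch. On the sequence of the two, the blind forecast that S7-C5 would change before O3-C2 along the path is one the numbers lean against: they put O3-C2 ahead, though not by enough on every measure for a firm call. The forecast that the path would run in one stage holds: along the path the bonds change in one stage.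

S7-C5 and O3-C2 are worth another look on the descent. At 49% of the stretch of the path in which the bonds change the electronic energy at B3LYP-D3(BJ)/def2-SVP in the gas phase is 22.8 kcal/mol above the minimum at the reactant end of the path, with S7-C5 at 2.49 Å (bond order 0.47), O3-C2 at 2.06 Å (0.24). The point at 49% of that stretch is not the path's end: its energy stands 36.5 kcal/mol above the minimum at the product end of the path. For the whole step the calculation has a reaction energy in electronic energy between the minima at the two ends of the path at B3LYP-D3(BJ)/def2-SVP in the gas phase that comes to -13.7 kcal/mol.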